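`CC(=O)[CH:7]=[N+:9]=[N-:2].COC[C:3]#[CH:6]`

Notes to self on this diazo step. On the diazo partner, C7 carries one hydrogen and an acetyl group, and it is the carbon end of the chain C7, N9, N2, with the formal plus on N9 and the formal minus on N2. On the alkyne partner, C6 is the terminal carbon with its hydrogen, and C3 carries the methoxymethyl group. The whole reaction as drawn, with labels: `CC(=O)[CH:7]=[N+:9]=[N-:2].COC[C:3]#[CH:6]>>COC[C:3]1=[CH:6][C@H:7](C(C)=O)[N:9]=[N:2]1`.

As drawn, from left to right, this step is a 1,3-dipolar cycloaddition of a diazo compound to an alkyne.

Reading the two sides against each other: C7-C6 forms and N2-C3 forms, so a ring closes through C3, C6, C7, N9 and N2, five atoms in all. C7-N9 drops to a single bond. C6-C3 is drawn triple on the left and double on the right, and N9-N2 is drawn double on both sides. The product carries no formal charges. C7 ends up as a ring carbon with its acetyl group and its hydrogen, a stereocentre as drawn; C3 keeps the methoxymethyl group and C6 keeps its hydrogen.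

Ground rules for the numbers: what follows is electronic energy at B3LYP-D3(BJ)/def2-SVP in the gas phase, with each barrier counted from the complex of the two partners, wherever nothing else is named. Also, by bond order is meant the Wiberg bond order in the IAO basis. The path runs in one stage.

On the way up, the atoms to watch are C7 with C6 and N2 with C3. 25% of the way along the stretch of the path in which the bonds change, the electronic energy at B3LYP-D3(BJ)/def2-SVP in the gas phase lies 17.6 kcal/mol above the complex of the two partners; C7-C6 measures 2.27 Å (bond order 0.24), N2-C3 measures 2.35 Å (0.20).

Where does the transition state lie? The transition state is reached at 32% of the stretch of the path in which the bonds change. How far have the bond changes come at that saddle point? Judged by how far the bond changes have come at the transition state, 28% on average (under 40% early, over 60% late), the transition state is early; the per cent of the stretch says where it lies on the way, which is another measure. And how high does it stand? The climb comes out as an 18.2 kcal/mol barrier above the complex of the two partners, in electronic energy at B3LYP-D3(BJ)/def2-SVP in the gas phase, right beside a 20.7 kcal/mol barrier above the complex of the two partners, in electronic energy at ωB97M-V/def2-TZVP//B3LYP-D3(BJ)/def2-SVP in the gas phase.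

The optimised transition state is s-trans: the carbonyl group on C7 has its oxygen on the side of its bond to C7 away from the double bond C7-N9.

Now the same atoms again, C7 with C6 and N2 with C3. 98% of the way along the stretch of the path in which the bonds change, the electronic energy at B3LYP-D3(BJ)/def2-SVP in the gas phase lies 32.2 kcal/mol below the complex of the two partners; C7-C6 measures 1.52 Å (bond order 0.99), N2-C3 measures 1.55 Å (0.99). From the point at 98% of that stretch the energy has 10.2 kcal/mol yet to fall to the minimum at the product end of the path. The calculation gives a -42.4 kcal/mol reaction energy between the minima at the two ends of the path, in electronic energy at B3LYP-D3(BJ)/def2-SVP in the gas phase.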